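`CCOC(=O)[CH2:6][c:7]1[n:8][o:1][c:3](=O)[o:9]1`

An ethyl ester group stands next to the reacting atoms: its carbonyl carbon is attached to the methylene carbon C6, and C6 is attached to the ring carbon C7. The step as drawn is `CCOC(=O)[CH2:6][c:7]1[n:8][o:1][c:3](=O)[o:9]1>>CCOC(=O)[CH2:6][N:8]=[C:7]=[O:9].O=[C:3]=[O:1]`. The step drawn here, read from left to right, is a loss of carbon dioxide from a dioxazolone to an isocyanate (the Lossen type).

The reactant `CCOC(=O)[CH2:6][c:7]1[n:8][o:1][c:3](=O)[o:9]1` has a five-membered ring, made up of C7, N8, O1, C3 and O9. C7 bears the side chain and has a double bond to N8 in the drawing. C3 lies between the two ring oxygens O1 and O9 and carries a carbonyl oxygen outside the ring. N8 and O1 are joined directly in the ring. On the product side stand two separate molecules. One is the isocyanate `CCOC(=O)[CH2:6][N:8]=[C:7]=[O:9]`, in which C7 lies between N8 and O9 with a double bond to each, and N8 carries the methylene carbon C6. The other is carbon dioxide, `O=[C:3]=[O:1]`, made of C3, O1 and the former carbonyl oxygen. One new bond forms, C6-N8. Three bonds break: C6-C7, N8-O1 and C3-O9. C6 passes from C7 to N8. C7-O9 rises to a double bond. O1-C3 rises to a double bond.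

The two levels differ in how the energy is computed, not in the structures: the geometries are those of B3LYP-D3(BJ)/def2-SVP; the comparison is of electronic energies in the gas phase; a reaction energy is the difference between the separate, relaxed molecules of the two sides. For this step the calculation gives a reaction energy of -39.9 kcal/mol at M06-2X/def2-TZVP and of -37.9 kcal/mol at ωB97M-V/def2-TZVP, a shift of +2.0 kcal/mol. Among the 256 steps counted for this class, the same change of level shifts the reaction energy by +1.6 kcal/mol in the median, by +1.4 kcal/mol to +1.9 kcal/mol in eight of ten; among those counted, this step lies over that span. Given a further step of the class, the reaction energy at ωB97M-V/def2-TZVP is estimated as the one at M06-2X/def2-TZVP plus 1.6 kcal/mol, give or take 0.3 kcal/mol (how far that span reaches from its median); the margin tells how well the one level can stand in for the other in this class, not how accurate either is. For this step the rule yields -39.9 kcal/mol plus 1.6 kcal/mol, that is -38.3 kcal/mol, against -37.9 kcal/mol at ωB97M-V/def2-TZVP; the two values lie 0.4 kcal/mol apart, outside the margin.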